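`CC[N+:2](=[CH2:3])[O-:9].C1[CH:6]=[CH:8]1>>CC[N:2]1[CH2:3][C@H:6]2C[C@H:8]2[O:9]1`

`COC(=O)C[N+:2](=[CH2:3])[O-:9].C1[CH:6]=[CH:8]1>>COC(=O)C[N:2]1[CH2:3][C@H:6]2C[C@H:8]2[O:9]1`

The two reactions shown share their class: either one, taken from left to right as drawn, is a 1,3-dipolar cycloaddition of a nitrone to an alkene.

The single change between the two drawings is the group on N2: an ethyl group in the ethyl member, a (methoxycarbonyl)methyl group in the (methoxycarbonyl)methyl member. In that group a methylene carbon stands between N2 and the ester group. On the left-hand side of each reaction stand two molecules: a nitrone, with C3 double-bonded to N2, a positive formal charge on N2 and a negative one on O9, and cyclopropene, whose three-membered ring holds the double bond C6-C8. On the right-hand side stands one molecule with two rings: a five-membered ring of N2, C3, C6, C8 and O9, and the three-membered ring, fused to it at C6-C8. The right-hand side has two bonds that the left-hand side lacks, C3-C6 and O9-C8. Both formal charges are gone. As drawn, no bond breaks: C3-N2 drops to a single bond, and C6-C8 drops to a single bond. The changed group sits on N2 on both sides of each reaction, directly on an atom whose bond changes, and next to C3 and O9 on the right-hand side's ring. The ester group itself lies one carbon away from N2.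

Lower means more negative or less positive, and a lower member is named only where the two differ by more than 1.0 kcal/mol; neither kind of energy has structures of its own: structures and harmonic frequencies are those of B3LYP-D3(BJ)/def2-SVP; one definition serves both members: right-hand side less left-hand side, taken between the separate, relaxed molecules of the two sides; only the kind of energy changes; level and medium stay B3LYP-D3(BJ)/def2-SVP and the gas phase; in the free energies the temperature is 298.15 K and each molecule is an ideal gas at 1 atm; two molecules end as one in both reactions: translation and rotation are given up for vibration, a loss of entropy that the free energy counts and the electronic energy does not.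

Taken in electronic energy, the reaction energy is -56.1 kcal/mol in the ethyl member's case and -58.8 kcal/mol in the (methoxycarbonyl)methyl member's: a difference of 2.7 kcal/mol, and the (methoxycarbonyl)methyl member lies lower.

In free energy the ethyl member shows a reaction energy of -38.5 kcal/mol, the (methoxycarbonyl)methyl member one of -41.1 kcal/mol: the (methoxycarbonyl)methyl member is lower in reaction energy by 2.6 kcal/mol.

The difference, the (methoxycarbonyl)methyl member's reaction energy less the ethyl member's, is what a formal exchange would cost or give: the (methoxycarbonyl)methyl member's reaction forwards together with the ethyl member's backwards.

Between electronic energy and free energy the shifts in reaction energy are +17.6 kcal/mol for the ethyl member, +17.7 kcal/mol for the (methoxycarbonyl)methyl member; the difference reads -2.7 kcal/mol in electronic energy and -2.6 kcal/mol in free energy and so changes by 0.1 kcal/mol.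

The count for this class covers 286 pairs built from 353 reactions: one reaction energy shifts by 17.5 kcal/mol and a pair's difference by 0.5 kcal/mol (median sizes); in eight pairs out of ten the difference changes by 1.0 kcal/mol at most; 195 pairs can be ranked in electronic energy, and in free energy the ranking is unchanged in 174, reversed in none and lost, as too close, in 21; that count includes this pair.

In the case of one more pair from this class, carry the difference in electronic energy over unchanged; eight times out of ten the difference in free energy lies within 1.0 kcal/mol of that; of the 195 ranked pairs the ranking survives in 174; single reaction energies are shifted at least twice as much, 17.5 kcal/mol against 0.5 kcal/mol in the median; the 1.0 kcal/mol reflects how the differences scatter, not how accurate the harmonic treatment is.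

Carried over unchanged, this pair's difference would be off by 0.1 kcal/mol, within the 1.0 kcal/mol allowed; and the (methoxycarbonyl)methyl member keeps the lower reaction energy from electronic energy to free energy.

How often such an estimate holds was counted on some computed cases of the class; for further cases it may hold less often.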